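`C[C@@H:3]1[CH:6]=[C:1](c2ccccc2Cl)[CH2:7][N:2]=[N:8]1>>C/[CH:3]=[CH:6]\[C:1](c1ccccc1Cl)=[CH2:7].[N:2]#[N:8]`

`C[C@@H:3]1[CH:6]=[C:1](C(=O)C(F)(F)F)[CH2:7][N:2]=[N:8]1>>C/[CH:3]=[CH:6]\[C:1](C(=O)C(F)(F)F)=[CH2:7].[N:2]#[N:8]`

The two reactions drawn here belong to one class: read from left to right, each is a retro-Diels-Alder loss of dinitrogen from a 3,6-dihydropyridazine to a diene.

Both reactions start from the same six-membered ring, read around as C3, C6, C1, C7, N2 and N8. C3 carries a methyl group and a hydrogen and is the stereocentre of the ring; C6 bears one hydrogen and C7 two. N2 and N8 are joined by a double bond, as are C6 and C1. In both members two bonds break, C3-N8 and C7-N2, and no bond forms between atoms that were apart. As drawn, C3-C6 rises to a double bond, C1-C7 rises to a double bond, C6-C1 drops to a single bond, and N2-N8 becomes a triple bond. The one group that is changed sits on C1. In the 2-chlorophenyl member it is a benzene ring, attached through a ring carbon, with chlorine on the neighbouring ring carbon; in the trifluoroacetyl member it is a trifluoroacetyl group, attached through its carbonyl carbon. C1 keeps all its neighbours and stands next to C7, an atom that loses its bond to N2. Each reaction gives dinitrogen, from N2 and N8, and an open-chain diene with double bonds at C3-C6 and C1-C7, the methyl group on C3 and the changed group on C1.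

All barriers here are electronic energies from one level, B3LYP-D3(BJ)/def2-SVP; a gap is called only where it is larger than 1.0 kcal/mol; one set of geometries, from the gas phase, serves both media; the zero of both barriers is the reactant at its lowest located minimum.

For the 2-chlorophenyl member the barrier in the gas phase is 15.2 kcal/mol, for the trifluoroacetyl member it is 12.0 kcal/mol; between the two lies a gap of 3.2 kcal/mol, the trifluoroacetyl member being the lower.

The 2-chlorophenyl member comes to a barrier of 16.1 kcal/mol in a conductor-like polarizable continuum model of toluene, the trifluoroacetyl member to one of 13.1 kcal/mol; between the two lies a gap of 3.0 kcal/mol, the trifluoroacetyl member being the lower.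

The change from the gas phase to the conductor-like model of toluene moves the 2-chlorophenyl member's barrier by +0.9 kcal/mol and the trifluoroacetyl member's by +1.1 kcal/mol; the gap between the two, counted as the trifluoroacetyl member's barrier less the 2-chlorophenyl member's, changes from -3.2 kcal/mol to -3.0 kcal/mol, by 0.2 kcal/mol.

Among 315 counted pairs that 253 reactions of the class form, a barrier's move has a median size of 1.1 kcal/mol, a gap's move one of 0.2 kcal/mol, and eight of ten gaps move by no more than 0.4 kcal/mol; 144 of the pairs have a gap that is called in the gas phase: in the conductor-like model of toluene the order is kept in 127 of these, turned round in none and too close to call in 17; the count holds this pair too.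

As for a further pair of this class, the gap in the gas phase carries over to the conductor-like model of toluene as it is, within 0.4 kcal/mol in eight cases of ten; against a gap's 0.2 kcal/mol, a barrier's own median move is 1.1 kcal/mol: twice as much or more; how true the continuum model is lies outside these numbers.

With 0.2 kcal/mol, the move of this pair's gap lies within the 0.4 kcal/mol that eight of ten keep; and the order stands: the lower barrier is the trifluoroacetyl member's in the gas phase and in the conductor-like model of toluene.

How often such an estimate holds was counted on some computed cases of the class; for further cases it may hold less often.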